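Study notes, for later me. Start at the reactant end of the path, with `C[C:2]#[N+:4][N-:5][C:3](=[O:6])C1OCCO1`. Walking along the chain: a methyl group sits on C2, C2 is triple-bonded to N4, N4 is joined to N5, N5 to C3, and C3 is double-bonded to O6. N4 carries the formal plus charge and N5 the formal minus charge. C3 also bears a dioxolane ring, drawn alike on both sides. The step as drawn, labels included, is `C[C:2]#[N+:4][N-:5][C:3](C1OCCO1)=[O:6]>>C[c:2]1[n:4][n:5][c:3](C2OCCO2)[o:6]1`. The step drawn here, read from left to right, is a ring closure of an N-acyl nitrile imine to a 1,3,4-oxadiazole.

Now read the two sides against each other. C2 and O6 stand at the two ends of the chain C2, N4, N5, C3, O6, so joining them closes a ring. The bond that forms is C2-O6. The new ring in `C[c:2]1[n:4][n:5][c:3](C2OCCO2)[o:6]1` has five members and holds two nitrogens and one oxygen. Going round it: C2, N4, N5, C3, O6, and back to C2. C3-O6 drops to a single bond, and N5-C3 gains double-bond character. C2-N4 is a triple bond on the left and a ring bond on the right. The methyl group stays on C2 and the dioxolane ring stays on C3.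

For following these bonds, by bond order is meant the Wiberg bond order in the IAO basis, by charge the IAO charge. Barriers are counted from the minimum at the reactant end of the path; unless something else is named they are given in electronic energy, in the gas phase, at B3LYP-D3(BJ)/def2-SVP. In the calculation, the path runs in one stage. The bond to watch is C2-O6.

Where does the transition state lie? The transition state lies at 25% of the stretch of the path in which the bonds change. Now the distance between C2 and O6 at that spot. 25% into the stretch of the path in which the bonds change, the electronic energy at B3LYP-D3(BJ)/def2-SVP in the gas phase stands at 6.3 kcal/mol above the minimum at the reactant end of the path; C2-O6 is 2.33 Å long (bond order 0.21).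

How high is the climb? The calculation gives a barrier of 6.3 kcal/mol in electronic energy above the minimum at the reactant end of the path at B3LYP-D3(BJ)/def2-SVP in the gas phase. Beside it stands a barrier of 4.6 kcal/mol in electronic energy above the minimum at the reactant end of the path at ωB97M-V/def2-TZVP//B3LYP-D3(BJ)/def2-SVP in the gas phase.

How far has the bond change come at the transition state? Judged by how far the bond change has come at the transition state, 15% (under 40% early, over 60% late), the transition state is early; the per cent of the stretch says where it lies on the way, which is another measure.

At what point of the path is C2-O6 half changed? C2-O6 is half changed at 62% of the stretch of the path in which the bonds change.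

Then look at C2 and O6 once more. 76% into the stretch of the path in which the bonds change, the electronic energy at B3LYP-D3(BJ)/def2-SVP in the gas phase stands at 7.7 kcal/mol below the minimum at the reactant end of the path; C2-O6 is 1.73 Å long (bond order 0.74). The point at 76% of that stretch is not the path's end: its energy stands 23.7 kcal/mol above the minimum at the product end of the path. For the whole step the calculation finds a reaction energy in electronic energy between the minima at the two ends of the path at B3LYP-D3(BJ)/def2-SVP in the gas phase that comes to -31.4 kcal/mol. On the same geometries the more reliable ωB97M-V/def2-TZVP gives this step a reaction energy of -39.9 kcal/mol.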